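Let us put the step on the board: `Fc1ccc([C:8]#[N+:7][CH2-:5])cc1.COC[C:3]#[CH:9]>>COC[C:3]1=[CH:9][C:8](c2ccc(F)cc2)=[N:7][CH2:5]1`. Two bonds have to be made, C8-C9 and C5-C3, and the drawing marks none to be broken outright. C9-C3 and N7-C8 are each drawn triple on the left and double on the right. C8 carries the fluorophenyl group and stands at one end of the chain C8, N7, C5. C3 carries the methoxymethyl group, and C9 carries one hydrogen. We join C8 to C9 and C5 to C3, so the chain and the alkyne close a five-membered ring of C3, C9, C8, N7 and C5 in the product. The step drawn here, read from left to right, is a 1,3-dipolar cycloaddition of a nitrile ylide to an alkyne.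

We locate the saddle point and the minima on both sides at B3LYP-D3(BJ)/def2-SVP in the gas phase, and that is the geometry's own level. Every other level on our board is a single point on those structures. So we have one saddle point and several levels to put to it. Which way does each shift go, and by how much? How high is the barrier at each level? And what does the whole step come to at each of them? We fix one convention now: what follows is electronic energy at B3LYP-D3(BJ)/def2-SVP in the gas phase, with each barrier counted from the separated molecules, wherever nothing else is named.

We write the shifts down the board, one level at a time, and we start on the same basis set: with B3LYP-D3(BJ)/def2-SVP as the reference, B3LYP/def2-SVP//B3LYP-D3(BJ)/def2-SVP gives a barrier, counted from the separated molecules, that is 5.6 kcal/mol higher, in electronic energy in the gas phase. The next level has another basis set: with B3LYP-D3(BJ)/def2-SVP as the reference, B3LYP-D3(BJ)/def2-TZVP//B3LYP-D3(BJ)/def2-SVP gives a barrier, counted from the separated molecules, that is 1.5 kcal/mol higher, in electronic energy in the gas phase. Then comes a level with another functional and that same basis set: with B3LYP-D3(BJ)/def2-SVP as the reference, M06-2X/def2-TZVP//B3LYP-D3(BJ)/def2-SVP gives a barrier, counted from the separated molecules, that is 3.3 kcal/mol higher, in electronic energy in the gas phase. The last level pairs a third functional with the basis set we started from: with B3LYP-D3(BJ)/def2-SVP as the reference, PBE0-D3(BJ)/def2-SVP//B3LYP-D3(BJ)/def2-SVP moves the barrier, counted from the separated molecules, by no more than 0.8 kcal/mol, in electronic energy in the gas phase: the two values count as about the same.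

Now we write up the barriers themselves, in the same order of levels: the barrier in electronic energy above the separated molecules in the gas phase, always with the saddle point and the minima on both sides as optimised at B3LYP-D3(BJ)/def2-SVP, comes to 4.3 kcal/mol at B3LYP-D3(BJ)/def2-SVP, 9.9 kcal/mol at B3LYP/def2-SVP, 5.8 kcal/mol at B3LYP-D3(BJ)/def2-TZVP, 7.6 kcal/mol at M06-2X/def2-TZVP and 3.5 kcal/mol at PBE0-D3(BJ)/def2-SVP.

That leaves the other end of the path, the product against the separate reactants. For the geometry's own level we write down a reaction energy of -95.3 kcal/mol in electronic energy between the separate, relaxed molecules of the two sides at B3LYP-D3(BJ)/def2-SVP in the gas phase. Beside it goes a reaction energy of -88.4 kcal/mol in electronic energy between the separate, relaxed molecules of the two sides at B3LYP/def2-SVP//B3LYP-D3(BJ)/def2-SVP in the gas phase. The next line on the board carries a reaction energy of -89.1 kcal/mol in electronic energy between the separate, relaxed molecules of the two sides at B3LYP-D3(BJ)/def2-TZVP//B3LYP-D3(BJ)/def2-SVP in the gas phase. Under that we put a reaction energy of -93.1 kcal/mol in electronic energy between the separate, relaxed molecules of the two sides at M06-2X/def2-TZVP//B3LYP-D3(BJ)/def2-SVP in the gas phase. The last line of the column holds a reaction energy of -106.0 kcal/mol in electronic energy between the separate, relaxed molecules of the two sides at PBE0-D3(BJ)/def2-SVP//B3LYP-D3(BJ)/def2-SVP in the gas phase.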